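Start with this drawing: `Fc1ccc(-n2c[c:4]([CH2:7][NH:6]Cc3ccncc3)[c:8](-[c:9]3[cH:2]ccc[c:5]3[CH3:3])[n:1]2)c(F)c1`. Begin at the benzene ring with its fluorine atoms. That ring is bonded to a nitrogen of a five-membered ring holding adjacent nitrogens. Walk round this ring to C4, which carries C7; from C7 the chain goes on through N6 and a further methylene to a pyridine ring. Next door to C4 sits C8, and C8 is bonded to C9 of a second benzene ring. There is your moving part.

Now the other drawing: `CNC(=O)c1ccc(-c2coc3cc(O[CH2:13][c:19]4c(C(C)C)o[n:20][c:12]4-[c:16]4[c:14]([Cl:18])ccc[c:17]4[Cl:15])ccc3c2=O)cc1`. Begin at the amide with a methyl group on its nitrogen. The amide sits on a benzene ring, and that ring is bonded to a fused pair of six-membered rings holding a ring oxygen and a ketone. From the fused benzene ring an ether oxygen leads to the methylene carbon bearing H13, then to C19 of a five-membered ring with adjacent oxygen and nitrogen, and with an isopropyl group on the carbon beside that oxygen. C19 is bonded to C12, and C12 to C16 of a benzene ring.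

What do the two share at the moving part? In each the step is the passage of two joined aromatic rings through one plane. Each axis joins a five-membered ring to a benzene ring. And what sits around it? Around C9-C8 of molecule A, C4 bears a methylene carbon, N1 is bare, C5 bears a methyl group and C2 bears a hydrogen. Of the four atoms beside the axis of molecule B, N20 is bare, C19 bears a methylene carbon, C17 bears a chlorine and C14 bears a chlorine. Read the two lists together: the five-membered side offers the same pair in each, while the benzene side differs.

Now the numbers. Gas phase and electronic energy hold throughout, and the start of the turn is the zero. No DFT was run here: OrbMol v2 is a neural network potential fitted to ωB97M-V/def2-TZVPD data; each barrier comes from one starting conformer only. How far up is the top of the first climb? You reach a saddle point 4.1 kcal/mol above the start for molecule A. Start and end of molecule A differ by 0.6 kcal/mol and count as level. How does the turn run? The angle between the two ring planes of molecule A moves from about 55° through 3° at the saddle point to about 45°. The dihedral angle C5-C9-C8-C4 of molecule A is 177° at the saddle point. C9-C8 of molecule A stays at 1.48 Å throughout. Which atoms meet? In the flat form of molecule A C5 lines up with N1, and C2 with C4. H3···N1 of molecule A at 2.50 Å is the closest contact on its side at the saddle point. H2···H7 of molecule A at 2.02 Å is the closest contact on its side at the saddle point. Does anything else move? C4-C7 of molecule A turns as well on the way, and at the saddle point the torsion C8-C4-C7-N6 of molecule A comes to -65°.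

Turn to the other drawing, where you face a climb of 24.4 kcal/mol to the saddle point for molecule B. Start and end of molecule B differ by 0.0 kcal/mol and count as level. At the saddle point the twist about C12-C16 of molecule B comes to 9°; it is about 75° before the turn and about 75° after the turn. The dihedral angle C19-C12-C16-C14 of molecule B is 173° at the saddle point. C12-C16 of molecule B is 1.48 Å before the turn, 1.51 Å at the saddle point and 1.48 Å after the turn. The angle C19-C12-C16 of molecule B is 127° before the turn, 139° at the saddle point and 127° after the turn. Which atoms meet this time? In the flat form of molecule B C19 lines up with C17, and N20 with C14. H13···Cl15 of molecule B closes to 2.41 Å at the saddle point. The nearest approach on the other side of molecule B is N20···Cl18 at 2.71 Å.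

Which of the two has the taller climb? Molecule B has the higher barrier, 20.3 kcal/mol above that of molecule A. More than the nearest groups differs between them. One saddle point was located for each; other ways were not computed.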